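`CO[C:5]1=[CH:7][C@@H:3]2[C:11](=O)[O:9][C@H:8]1[C:6](c1ccccc1)=[CH:2]2`

Bonds to make and break here, with C3-C11 and C8-O9 the ones to watch: `CO[C:5]1=[CH:7][C@@H:3]2[C:11](=O)[O:9][C@H:8]1[C:6](c1ccccc1)=[CH:2]2>>O=[C:11]=[O:9].CO[c:5]1[cH:8][c:6](-c2ccccc2)[cH:2][cH:3][cH:7]1`. As drawn, from left to right, this step is a retro-Diels-Alder loss of carbon dioxide from the bicyclic adduct of a 2-pyrone and an alkyne.

The reactant is a bicyclic molecule with two bridgehead carbons, C3 and C8, each bearing one hydrogen. Three two-atom bridges join them. The lactone bridge runs from C3 to the carbonyl carbon C11, on to the ring oxygen O9, and from O9 to C8. Another bridge is C7 and C5, joined by a double bond: C7 bears one hydrogen and is bonded to C3, while C5 bears the methoxy group and is bonded to C8. The remaining bridge is C2 and C6, also joined by a double bond: C2 bears one hydrogen and is bonded to C3, while C6 bears the phenyl group and is bonded to C8. Setting the lactone bridge aside, C2, C3, C7, C5, C8 and C6 make a six-membered carbon ring with two double bonds.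

Two bonds break, C3-C11 and C8-O9, and none forms. The whole lactone bridge leaves as carbon dioxide, in which O9-C11 rises to a double bond. What is new in the other product is the benzene ring on those six carbons: C3 now bears C2, C7 and its hydrogen, and C8 bears C5, C6 and its hydrogen, between the methoxy and phenyl carbons.

The two barriers are taken from the reactant at its lowest located minimum; one level serves throughout, B3LYP-D3(BJ)/def2-SVP in the gas phase, for geometries and harmonic frequencies too; in this class one molecule passes through the saddle point. The zero-point energy is the vibrational energy left at absolute zero; the saddle point's share less the starting point's is added to the electronic barrier. This step's barrier: 17.5 kcal/mol in electronic energy, 15.6 kcal/mol with zero-point energy; the correction is -1.9 kcal/mol. 356 steps counted for the class: a median correction of -1.7 kcal/mol, four in five between -1.9 kcal/mol and -1.5 kcal/mol; this step's correction lies at the lower end of that range. The rule to carry over: electronic barrier less 1.7 kcal/mol gives the barrier with zero-point energy, within 0.2 kcal/mol for at least four in five counted steps. Checked on this step itself: 15.8 kcal/mol from the rule, 15.6 kcal/mol from the calculation, a distance of 0.2 kcal/mol, inside the margin.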